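The question is how high the barrier of this step stands at each of three levels of theory.

The ring in which the bonds change holds six atoms at the saddle point of `CS(=O)(=O)[C:1]([CH:4]=[CH2:7])=[CH2:8].c1coc(C[CH:5]=[O:3])c1>>CS(=O)(=O)[C:1]1=[CH:4][CH2:7][O:3][C@H:5](Cc2ccco2)[CH2:8]1`: C1, C4, C7, O3, C5 and C8. The transition state is endo. The step drawn here, read from left to right, is a hetero-Diels-Alder reaction of a diene with a heterodienophile.

Read from the structures, the diene `[CH2:7]=[CH:4][C:1](=[CH2:8])S(C)(=O)=O` carries the methylsulfonyl group on C1, and its two ends are C7 and C8. The aldehyde `[O:3]=[CH:5]Cc1ccco1` carries a furylmethyl group on C5. Two bonds form: C8-C5 and C7-O3. C8-C1 drops to a single bond, as do C4-C7 and C5-O3, and C1-C4 rises to a double bond. The product `CS(=O)(=O)C1=CCO[C@H](Cc2ccco2)C1` is a six-membered ring with one oxygen atom in it.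

The saddle point and the minima on both sides were optimised at B3LYP-D3(BJ)/def2-SVP in the gas phase, and every other level is a single point on those structures. What barrier does the level of the optimisation give? What do the two other levels give, and how far does each stand from that value?

Energies are given in electronic energy at B3LYP-D3(BJ)/def2-SVP in the gas phase and a barrier is counted from the separated molecules, unless something else is named. The saddle point of this step comes out with a barrier of 14.4 kcal/mol above the separated molecules, in electronic energy at B3LYP-D3(BJ)/def2-SVP in the gas phase. The next single point brings a barrier of 25.1 kcal/mol above the separated molecules, in electronic energy at B3LYP/def2-SVP//B3LYP-D3(BJ)/def2-SVP in the gas phase. The third level yields a barrier of 14.7 kcal/mol above the separated molecules, in electronic energy at B3LYP-D3(BJ)/6-31G(d)//B3LYP-D3(BJ)/def2-SVP in the gas phase.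

What of the energy of the whole step, from the two reactants to the product? The calculation arrives at a reaction energy that comes to -32.3 kcal/mol between the separate, relaxed molecules of the two sides, in electronic energy at B3LYP-D3(BJ)/def2-SVP in the gas phase. The next single point brings a reaction energy that comes to -24.3 kcal/mol between the separate, relaxed molecules of the two sides, in electronic energy at B3LYP/def2-SVP//B3LYP-D3(BJ)/def2-SVP in the gas phase. The third level yields a reaction energy that comes to -32.7 kcal/mol between the separate, relaxed molecules of the two sides, in electronic energy at B3LYP-D3(BJ)/6-31G(d)//B3LYP-D3(BJ)/def2-SVP in the gas phase.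

How far does each single point stand from the barrier at the level of the optimisation? Set against B3LYP-D3(BJ)/def2-SVP, B3LYP/def2-SVP//B3LYP-D3(BJ)/def2-SVP raises the barrier, counted from the separated molecules, by 10.7 kcal/mol; both barriers are in electronic energy in the gas phase. For the third level, set against B3LYP-D3(BJ)/def2-SVP, B3LYP-D3(BJ)/6-31G(d)//B3LYP-D3(BJ)/def2-SVP moves the barrier, counted from the separated molecules, by 0.3 kcal/mol: the two values count as about the same; both barriers are in electronic energy in the gas phase.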